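On seeing the two structures, the forecaster pictured the three-atom unit of one molecule adding across the triple bond of the other in one go. We draw them up: partner A is `O=[N+]([O-])c1cccc([C:3]#[N+:1][O-:9])c1`, which bears N1, C3 and O9, and partner B is `COC(=O)[C:6]#[C:7]C(F)(F)F`, which bears C6 and C7. In the product `COC(=O)[c:6]1[o:9][n:1][c:3](-c2cccc([N+](=O)[O-])c2)[c:7]1C(F)(F)F` a five-membered ring with one oxygen and one nitrogen has closed, so two new bonds are needed. C3-C7 forms, and O9-C6 forms.

Let us retell the reasoning toward the lengths. The forecaster mistook C3 for the more nucleophilic end of its molecule, which in a nitrile oxide is the oxygen, O9. It thought that C7 should be the more electrophilic carbon of the triple bond, since the ester group would pull density from it and the trifluoromethyl group would add to that pull. The carbon-carbon contact was therefore expected to be the shorter of the two at the saddle point, and the carbon-oxygen contact was expected to be the longer.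

Next the height. The forecaster argued that the empty orbital of the triple-bond partner should lie low, but that the nitro group should also pull down the filled orbital of the other partner. The electronic match was thus expected to be middling. The forecaster thought that bending a linear triple bond would cost something. It reasoned that bringing two molecules into one would add an entropy cost to the free energy.

And the position. The forecaster judged that the ring product should be strongly stabilised, so that the reaction would release much free energy. The saddle point was therefore expected to come early, with both new bonds still long.

Now we turn to the calculation, geometry before energy. At the saddle point the reacting atoms form a ring of five atoms, and the optimised structure has C3-C7 measuring 2.22 Å at the transition state. The forecast of 2.15 Å for C3-C7 came out 0.07 Å too short, which counts as a hit. The other contact is O9-C6 measuring 2.29 Å. On the oxygen side, the forecast of 2.45 Å for O9-C6 came out 0.16 Å too long.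

How far have the bonds come by then? A word on definitions: the bond orders are of Wiberg's kind, in the IAO basis and the charges are IAO charges, at B3LYP-D3(BJ)/def2-SVP. By that count, C3-C7 stands at 22% of its change in bond order at the transition state, and O9-C6 stands at 17% of its change in bond order. We also note that on average the two forming bonds stand at 19% of their change in bond order. The blind forecast that the transition state would be early holds: the transition state is early.

What does reaching this geometry cost each molecule? For the energies we fix a convention: what follows is free energy (low modes after Grimme, 1 M) at B3LYP-D3(BJ)/def2-TZVP on geometries from B3LYP-D3(BJ)/def2-SVP in the gas phase wherever nothing else is named, with each barrier counted from the separated molecules. Splitting the electronic barrier into its parts, we find that the 15.8 kcal/mol of electronic energy to distort partner A, the 8.0 kcal/mol of electronic energy to distort partner B and the electronic interaction energy of -18.3 kcal/mol between them add up to the barrier of 5.5 kcal/mol in electronic energy above the separated molecules at B3LYP-D3(BJ)/def2-SVP in the gas phase. Across the step as a whole the calculation gives a -58.3 kcal/mol reaction energy in free energy (low modes after Grimme, 1 M) between the separate, relaxed molecules of the two sides at B3LYP-D3(BJ)/def2-TZVP//B3LYP-D3(BJ)/def2-SVP in the gas phase.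

That leaves the height of the saddle point itself, for which we obtain a barrier in free energy (low modes after Grimme, 1 M) above the separated molecules at B3LYP-D3(BJ)/def2-TZVP//B3LYP-D3(BJ)/def2-SVP in the gas phase that comes to 22.7 kcal/mol. As for that number, the blind forecast of 22.0 kcal/mol for the barrier in free energy (low modes after Grimme, 1 M) above the separated molecules at B3LYP-D3(BJ)/def2-TZVP//B3LYP-D3(BJ)/def2-SVP in the gas phase came out 0.7 kcal/mol too low, which counts as a hit. This step's reaction energy is better taken from ωB97M-V/def2-TZVP, which on the same geometries gives -70.1 kcal/mol in free energy.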